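Start with what you can read off the drawing, before any calculation. The first molecule is `O=C1CC[N+:1](=[CH2:3])[N-:7]1`. What sits around its reacting atoms? You will find a five-membered ring with N1 and N7 side by side. N1 carries the positive charge and holds the methylene carbon C3 by a double bond. N7 carries the negative charge and stands next to the carbonyl carbon of the ring. The second molecule is `C[C:2]#[C:4]C1CCC1`. Its triple bond joins C2, which bears a methyl group, to C4, which bears a cyclobutyl ring.

What has to happen? C3 and N7 each need a carbon of that triple bond, and you can pair them in two ways. Path 2 is drawn as `O=C1CC[N+:1](=[CH2:3])[N-:7]1.C[C:2]#[C:4]C1CCC1>>C[C:2]1=[C:4](C2CCC2)[CH2:3][N:1]2CCC(=O)[N:7]21`. Here C3-C4 forms and N7-C2 forms, which leads to `C[C:2]1=[C:4](C2CCC2)[CH2:3][N:1]2CCC(=O)[N:7]12`, with the methyl-bearing carbon bonded to N7. Path 1 is drawn as `O=C1CC[N+:1](=[CH2:3])[N-:7]1.C[C:2]#[C:4]C1CCC1>>C[C:2]1=[C:4](C2CCC2)[N:7]2C(=O)CC[N:1]2[CH2:3]1`. Here C3-C2 forms and N7-C4 forms, which leads to `C[C:2]1=[C:4](C2CCC2)[N:7]2C(=O)CC[N:1]2[CH2:3]1`, with the cyclobutyl-bearing carbon bonded to N7. Two bonds form on each path. On either path C3-N1 drops to a single bond, and the triple bond between C2 and C4 ends as a double bond in the drawn product. Each product keeps the old ring and gains a second five-membered ring that shares an edge with it.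

Which of the two pairings should have the lower barrier? The forecaster reasoned that the bond from C3 to the alkyne would run ahead of the bond to N7, and that positive character would build on the carbon still waiting for N7. It reasoned that a cyclobutyl group would carry such character more ably than a methyl group. The forecaster argued that path 1 would put that burden on C4, while path 2 would put it on the methyl-bearing C2. The forecaster thought that the flat methylene should also reach the methyl-bearing C2 more readily than the ring-bearing C4. It reasoned that the cyclobutyl ring would be tolerated better at the longer forming bond to N7. The forecaster expected that path 1 would have the lower barrier.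

Now the barriers. Unless something else is named, barriers are counted from the separated molecules and given in electronic energy, in the gas phase, at ωB97M-V/def2-TZVP//B3LYP-D3(BJ)/def2-SVP. The blind forecast that path 1 would have the lower barrier does not hold: the barrier in electronic energy above the separated molecules at ωB97M-V/def2-TZVP//B3LYP-D3(BJ)/def2-SVP in the gas phase on path 1, 10.2 kcal/mol, and that on path 2, 10.2 kcal/mol, are about the same. Side by side, the barrier in electronic energy above the separated molecules at ωB97M-V/def2-TZVP//B3LYP-D3(BJ)/def2-SVP in the gas phase of path 2 and that of path 1 lie 0.0 kcal/mol apart, which counts as about the same. Path 2 and path 1 lie too close to name a winner.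

What do the two transition states look like, then? One note on terms: the bond orders are of Wiberg's kind, in the IAO basis, at B3LYP-D3(BJ)/def2-SVP. Follow path 2 first. The optimised structure has lengths of 2.13 Å for C3-C4 and 2.38 Å for N7-C2 at the transition state of path 2. C3-C4 has made 36% of its change in bond order, and N7-C2 has made 21% of its change in bond order. Path 1 comes next, and its optimised structure has lengths of 2.13 Å for C3-C2 and 2.39 Å for N7-C4 at the transition state of path 1. C3-C2 has made 36% of its change in bond order, and N7-C4 has made 20% of its change in bond order. Where do these structures lie along the way? The transition state is early in both paths.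

Now the product side of each path. The reaction energy in electronic energy between the separate, relaxed molecules of the two sides at ωB97M-V/def2-TZVP//B3LYP-D3(BJ)/def2-SVP in the gas phase on path 1, -57.7 kcal/mol, and that on path 2, -58.3 kcal/mol, are about the same. And the barriers at the level of the geometries? The barrier in electronic energy above the separated molecules at B3LYP-D3(BJ)/def2-SVP in the gas phase on path 1, 5.3 kcal/mol, and that on path 2, 5.5 kcal/mol, are about the same.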